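The groups on and next to the reacting atoms can be read off the reaction as drawn: `O=[C:5]=[CH2:4].FC(F)[C:9]#[CH:6]>>O=[C:5]1[CH2:4][C:9](C(F)F)=[CH:6]1`. As drawn, from left to right, this step is a [2+2] cycloaddition of a ketene with an alkyne to a cyclobutenone.

What does each partner bring to the reacting atoms? The ketene `[CH2:4]=[C:5]=O` has a methylene end, C4, which bears two hydrogens. C4 is doubly bonded to C5, and C5 bears no hydrogen: its other double bond goes to the oxygen. The alkyne `[CH:6]#[C:9]C(F)F` has a terminal carbon, C6, which bears one hydrogen. Its other alkyne carbon, C9, bears the difluoromethyl group, whose own carbon holds two fluorines and one hydrogen. That carbon lies next to the reacting atoms and is itself none of them.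

Which atoms become joined? Two bonds form, and each links a carbon of the ketene to a carbon of the alkyne. In C4-C9, the methylene end bonds to the substituted alkyne carbon. In C5-C6, the carbonyl carbon bonds to the terminal alkyne carbon.

What happens to the bonds already there? C4-C5 drops to a single bond, and C6-C9 drops to a double bond. The carbon-oxygen bond is drawn double on both sides, and every bond to hydrogen or fluorine stays in place.

What is new in the product `O=[C:5]1[CH:6]=[C:9](C(F)F)[CH2:4]1`? It contains a four-membered carbon ring. C5 is its ketone carbon, C4 its methylene, and C6 and C9 its alkene carbons, with one hydrogen on C6 and the difluoromethyl group on C9.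

On geometries from B3LYP-D3(BJ)/def2-SVP throughout: electronic energies in the gas phase, with barriers from the separated molecules. This step's barrier is 33.7 kcal/mol at M06-2X/def2-TZVP and 32.7 kcal/mol at ωB97M-V/def2-TZVP: it moves by -1.0 kcal/mol. Eight of ten of the 65 steps of its class computed alike show a move between -1.5 kcal/mol and 0.0 kcal/mol, with a median of -0.9 kcal/mol: this step lies inside that span. Add the class's median to a barrier at M06-2X/def2-TZVP: in eight of ten or more of these steps the sum lay within 0.9 kcal/mol of the barrier at ωB97M-V/def2-TZVP; on a next step of the class allow for as much. On this step itself 33.7 kcal/mol with the median added gives 32.8 kcal/mol, 0.1 kcal/mol from the 32.7 kcal/mol at ωB97M-V/def2-TZVP: within that allowance; with nothing added the two barriers lie 1.0 kcal/mol apart; this step is itself among the 65 steps counted.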